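What could the forecaster see, and what could it not? It saw the structures and the bonds that change, and it saw no number of the calculation. The step as drawn is `c1c2c(ccc1)c(/N=N/[c:4]1[c:11]([cH:2][c:3]([N+]([O-])=O)[c:10]3c1cccc3)[O:1][CH2:7][CH:6]=[CH2:9])c(cc2)O>>[C@@H:2]1([C:11]([C:4](/N=N/c2c(ccc3ccccc32)O)=c2[c:10](=[C:3]1[N+](=O)[O-])cccc2)=[O:1])[CH2:9][CH:6]=[CH2:7]`.

The drawing shows the Claisen rearrangement of an allyl aryl ether.

What can be read off the drawing? In the reactant, O1 joins C11 of the fused ring system to the allyl group through C7, and C9 is the terminal methylene carbon. C2 is the ring carbon bearing hydrogen next to C11. C3 carries the nitro group, and C4 carries the azo group. In the product C9-C2 forms and C7-O1 breaks, O1-C11 rises to a double bond, C6-C7 turns into a double bond, and C9-C6 becomes single.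

What would make this step costly? The forecaster reasoned that bonding at C2 would give a keto tautomer with the fused benzo ring turned quinoid as well. It reasoned that both rings would give up their benzenoid character, not just one. The forecaster concluded that this loss should push the barrier up. The forecaster argued that the nitro group on C3 would make C2 a poorer nucleophile. It expected no real relief from that group, and it judged that the azo group on C4 could not make up for the loss. And the transition state? The forecaster reasoned that a strongly uphill step should shift it toward the product. It expected C7-O1 to be well broken and C9-C2 to be somewhat short.

What has to be known now is the height of the climb. The measure is gas-phase electronic energy, from the reactant-side minimum. The source of both energies and geometries is a neural network potential, OrbMol v2. The calculation gives a 40.5 kcal/mol barrier, and the blind forecast of 46.0 kcal/mol for the barrier proved 5.5 kcal/mol too high. What separates the two sides of the step? Between them stands a reaction energy of 21.0 kcal/mol, from one end of the path to the other. The path began from one initial conformer.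

Then the saddle point itself: what state are the bonds in there? The bond orders are Wiberg's, from GFN2-xTB. In the allyl fragment there is a bond order of 1.56 for C6-C7 in the transition structure, beside a bond order of 1.39 for C9-C6. Around the oxygen-bearing carbon the same structure has a bond order of 1.48 for O1-C11, a bond order of 1.14 for C11-C2 and a bond order of 1.15 for C11-C4. Further round the ring come a bond order of 1.26 for C2-C3 and a bond order of 1.37 for C3-C10. The two bonds that are made and broken show a bond order of 0.39 for C9-C2 and a bond order of 0.24 for C7-O1.

Bond orders alone leave the distances open, so what do the lengths say? The reactant has C7-O1 measuring 1.45 Å in the path's first minimum. The optimised saddle point has C7-O1 at 2.17 Å at the transition state. The guess of 2.35 Å for C7-O1 came out 0.18 Å too long. That leaves the new carbon-carbon bond. The calculation yields C9-C2 of length 1.57 Å in the path's last minimum. Against this stands C9-C2 measuring 2.11 Å at the saddle, and the forecast of 2.05 Å for C9-C2 was 0.06 Å too short. The potential stands in for ωB97M-V in def2-TZVPD. The energy of the saddle point was lowered by three tenths of a kcal/mol, a shift fitted to DFT on related steps.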